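I start with the drawing, nothing else. `C[C:2]1=[CH:5][C@H:7]([SiH3:6])[CH:1]=[CH:3]1>>C[C:2]1=[CH:3][C@@H:1]([SiH3:6])[CH:7]=[CH:5]1` The ring has five carbons. The silyl group sits on C7, and the ring neighbours of C7 are C5 and C1. The methyl group sits on C2, which is bonded to C5 and C3. On the left, C1 carries a hydrogen and no silyl group. On the right, the silyl group stands on C1, so Si6-C7 breaks and the new bond Si6-C1 forms. The ring double bonds change places too. C2-C5 drops to a single bond, and so does C1-C3. C7-C5 rises to a double bond, and so does C3-C2.

The step drawn here, read from left to right, is a [1,5]-sigmatropic shift of a silyl group around a cyclopentadiene ring.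

Now the energy of this step. The saddle point and the minima on both sides were optimised at B3LYP-D3(BJ)/def2-SVP. Every other level here is a single point on those geometries. Two questions stay open. How high is the barrier? How far does its number differ from level to level?

What follows is electronic energy at B3LYP-D3(BJ)/def2-SVP in the gas phase wherever nothing else is named, with each barrier counted from the reactant at its lowest located minimum.

I take the shifts one at a time. I begin with the level that has the diffuse basis set. In electronic energy in the gas phase, the change from B3LYP-D3(BJ)/def2-SVP to M06-2X/6-311+G(d,p)//B3LYP-D3(BJ)/def2-SVP lowers the barrier, counted from the reactant at its lowest located minimum, by 1.6 kcal/mol. The next level keeps that name and swaps the basis set. In electronic energy in the gas phase, the change from B3LYP-D3(BJ)/def2-SVP to M06-2X/def2-TZVP//B3LYP-D3(BJ)/def2-SVP lowers the barrier, counted from the reactant at its lowest located minimum, by 2.4 kcal/mol. Now a new name. In electronic energy in the gas phase, the change from B3LYP-D3(BJ)/def2-SVP to ωB97M-V/def2-TZVP//B3LYP-D3(BJ)/def2-SVP lowers the barrier, counted from the reactant at its lowest located minimum, by 1.3 kcal/mol. Two levels remain, and they share one name. In electronic energy in the gas phase, the change from B3LYP-D3(BJ)/def2-SVP to ωB97X-D/6-311+G(d,p)//B3LYP-D3(BJ)/def2-SVP moves the barrier, counted from the reactant at its lowest located minimum, by 0.4 kcal/mol, which counts as about the same. I swap the basis set once again. In electronic energy in the gas phase, the change from B3LYP-D3(BJ)/def2-SVP to ωB97X-D/def2-TZVP//B3LYP-D3(BJ)/def2-SVP moves the barrier, counted from the reactant at its lowest located minimum, by 0.5 kcal/mol, which counts as about the same.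

That settles the shifts, and I move on to the heights themselves, with the geometry's own level in front: the barrier in electronic energy above the reactant at its lowest located minimum in the gas phase, always with the saddle point and the minima on both sides as optimised at B3LYP-D3(BJ)/def2-SVP, comes to 14.9 kcal/mol at B3LYP-D3(BJ)/def2-SVP, 13.3 kcal/mol at M06-2X/6-311+G(d,p), 12.5 kcal/mol at M06-2X/def2-TZVP, 13.6 kcal/mol at ωB97M-V/def2-TZVP, 15.3 kcal/mol at ωB97X-D/6-311+G(d,p) and 14.4 kcal/mol at ωB97X-D/def2-TZVP.

One thing remains, the two sides of the step. I write down a 0.0 kcal/mol reaction energy in electronic energy between the separate, relaxed molecules of the two sides at B3LYP-D3(BJ)/def2-SVP in the gas phase and a 0.0 kcal/mol reaction energy in electronic energy between the separate, relaxed molecules of the two sides at M06-2X/6-311+G(d,p)//B3LYP-D3(BJ)/def2-SVP in the gas phase. Next I note a 0.0 kcal/mol reaction energy in electronic energy between the separate, relaxed molecules of the two sides at M06-2X/def2-TZVP//B3LYP-D3(BJ)/def2-SVP in the gas phase and a 0.0 kcal/mol reaction energy in electronic energy between the separate, relaxed molecules of the two sides at ωB97M-V/def2-TZVP//B3LYP-D3(BJ)/def2-SVP in the gas phase. I end on a 0.0 kcal/mol reaction energy in electronic energy between the separate, relaxed molecules of the two sides at ωB97X-D/6-311+G(d,p)//B3LYP-D3(BJ)/def2-SVP in the gas phase and a 0.0 kcal/mol reaction energy in electronic energy between the separate, relaxed molecules of the two sides at ωB97X-D/def2-TZVP//B3LYP-D3(BJ)/def2-SVP in the gas phase.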